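The forecaster thought first of cost when it saw the structures. I retell that reasoning before I look at any number.

My own reading of the drawing comes first. The reactant is `[OH:7][CH2:6][CH2:9][C:3]#[CH:1]`. The products are `[CH:3]1=[CH:1][CH2:9]1` and `[O:7]=[CH2:6]`. Four bonds change as drawn. C3-H7 forms. C9-C1 forms, so a ring of three carbons closes. O7-H7 breaks. C6-C9 breaks. The reacting atoms make a ring of six at the transition state. That is all I take from the drawing.

Now the forecaster's chain of thought. The forecaster reasoned that the alkyne would have to bend at both carbons. It reasoned that C9 would have to swing toward C1 while its bond to C6 lengthens. The forecaster pictured the small unsaturated ring as an expensive thing to build. In the forecaster's view the new carbon-oxygen double bond was the only stabilising change, and it thought that this could not pay for the ring and for the lost triple bond. The forecaster concluded that the transition state should look like the products and not like the open chain. It expected the hydrogen to be close to C3 at the transition state. It expected the bond from C6 to C9 to be largely broken there. The forecaster argued that the barrier would have to exceed the cost of the reaction by whatever the reverse step costs on top. From that it guessed a barrier, two lengths and a position for the transition state.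

I commit to that retelling and turn to the calculation.

The data set of Grambow, Pattanaik and Green reports no path followed down from this saddle point; it checked that the motion of the imaginary mode fits the bonds that change. The saddle point and the energies at ωB97X-D3/def2-TZVP are the set's: enthalpies in the gas phase, each side as the set optimised it, the molecules of a side together as one complex. Ours, at B3LYP-D3(BJ)/def2-SVP on the set's geometries, are the bond orders (Wiberg, IAO basis), the IAO charges and any energy named at that level.

I take the geometry before the energies. The saddle point shows C3-H7 at 1.20 Å and C9-C1 at 1.96 Å and O7-H7 at 1.43 Å and C6-C9 at 1.86 Å at the transition state. I want reference lengths for the two bonds that break. The calculation gives O7-H7 measuring 0.96 Å in the reactant and C6-C9 measuring 1.53 Å. For the two bonds that form, the calculation gives C3-H7 measuring 1.08 Å in the products' complex and C9-C1 measuring 1.50 Å.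

Next question: how far has each bond come? I begin with the hydrogen. On its two bonds: C3-H7 has made 69% of its change in bond order at the transition state, and O7-H7 has made 71% of its change in bond order. On that pair: at the transition state, O7-H7 and C3-H7 are about equally far along. Now the carbon skeleton. On its two bonds: C9-C1 has made 45% of its change in bond order at the transition state, and C6-C9 has made 40% of its change in bond order. On the two bonds that form: C3-H7 is further along than C9-C1 at the transition state. On the two bonds that break: at the transition state, C6-C9 is less advanced than O7-H7. On the four as a set: on average the four forming and breaking bonds stand at 56% of their change in bond order at the transition state. The calculation also gives a synchronicity of 0.84 at the transition state.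

Two bonds change in order only. For them the calculation gives an O7-C6 bond order of 1.39 at the transition state and a C3-C1 bond order of 2.25.

A quick look at the migrating hydrogen's charge. The calculation gives a charge of 0.34 e on H7 in the reactant. At the saddle point it gives a charge of 0.23 e on H7 at the transition state.

Now the energies, one at a time. The calculation gives an 81.0 kcal/mol barrier above the reactant. It gives a reaction energy that comes to 34.0 kcal/mol. For the way back it gives a reverse barrier above the products' complex that comes to 47.0 kcal/mol.

The verdicts remain, item by item. On the barrier: the blind forecast of 78.0 kcal/mol for the barrier lies 3.0 kcal/mol under the calculated value. On the bond to the hydrogen: the blind forecast of 1.30 Å for C3-H7 at the transition state is 0.10 Å longer than the calculated value and counts as a hit. On the breaking carbon-carbon bond: the forecast of 2.15 Å for C6-C9 is 0.29 Å longer than the calculated value. On the position of the saddle point: the blind forecast that the transition state would be late does not hold: the saddle point is central.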